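Read off the drawings, the ketene `O=[C:4]=[C:9](F)F` carries two fluorine atoms on C9 and its oxygen on C4, and it is common to both reactions. The chloro member pairs it with the alkyne `[CH:3]#[C:8]C(C)(C)Cl`, the ethyl member with the alkyne `[CH:3]#[C:8]C(C)(C)CC`. In each alkyne the terminal carbon C3 bears one hydrogen, and the internal carbon C8 is joined to a carbon with two methyl groups. That carbon bears a chlorine atom in the chloro member and an ethyl group in the ethyl member, and this is the one change. It stands next to C8, an atom that gains a bond, and on no reacting atom itself. The chloro reaction is drawn as `O=[C:4]=[C:9](F)F.CC(C)(Cl)[C:8]#[CH:3]>>CC(C)(Cl)[C:8]1=[CH:3][C:4](=O)[C:9]1(F)F`. C9-C8 forms and C4-C3 forms in the same step. Each drawn product holds a four-membered ring.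

Three questions stand open. What does the exchange of chlorine for ethyl do to the barrier? Does the new bond at C8 respond, or the one at C3? And where does each reaction end?

The setting, unless another is named: electronic energy, ωB97M-V/def2-TZVP//B3LYP-D3(BJ)/def2-SVP, the gas phase, with a barrier measured from the separated molecules. As for the barrier, going from the chloro member to the ethyl member lowers the barrier in electronic energy above the separated molecules at ωB97M-V/def2-TZVP//B3LYP-D3(BJ)/def2-SVP in the gas phase by 1.8 kcal/mol, from 6.4 kcal/mol to 4.6 kcal/mol.

Now the two transition states. The atom next to the changed group is C8, and the bond to ask about is C9-C8. In the optimised structures, C9-C8 at the transition state of the ethyl member, 2.85 Å, is longer than that bond at the transition state of the chloro member, 2.81 Å. The other new bond, C4-C3, closes at the terminal carbon of the alkyne. By bond order is meant the Wiberg bond order in the IAO basis, at B3LYP-D3(BJ)/def2-SVP. The two members are about the same in the C4-C3 distance, the mean share of their change in bond order that the two forming bonds have made and the synchronicity, all at the transition state.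

Within each member, which new bond has come further? C4-C3 is further along than C9-C8 at the transition state of the chloro member, and at the transition state of the ethyl member, C9-C8 is less advanced than C4-C3. The chloro structure has lengths of 2.81 Å for C9-C8 and 1.98 Å for C4-C3 at the transition state of the chloro member. The ethyl structure has lengths of 2.85 Å for C9-C8 and 1.99 Å for C4-C3 at the transition state of the ethyl member.

Where on the path do these saddle points lie? In the calculation, the transition state is early in both members.

And the end of the path? The reaction energy in electronic energy between the separate, relaxed molecules of the two sides at ωB97M-V/def2-TZVP//B3LYP-D3(BJ)/def2-SVP in the gas phase for the chloro member, -75.8 kcal/mol, and that for the ethyl member, -75.1 kcal/mol, are about the same.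

The barrier question closes the discussion: the barrier in electronic energy above the separated molecules at B3LYP-D3(BJ)/def2-SVP in the gas phase for the ethyl member, -1.0 kcal/mol, is lower than that for the chloro member, 1.4 kcal/mol.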